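Shown `c1c2nc(nc(c2ccc1)N[C@@H]1C[N:3]([C@H](C(OC)=O)C1)CCC[CH2:8][Br:7])-c1c(O)cccc1>>c1c(O)c(ccc1)-c1nc(N[C@H]2C[C@@H](C(OC)=O)[N+:3]3([CH2:8]CCC3)C2)c2ccccc2n1.[Br-:7]`, the forecaster thought first of N3 attacking C8 from the back. It reasoned that this attack would give a spiro ammonium centre and a bromide ion.

Read left to right, the step is a cyclisation in which an amine displaces bromide from its own chain.

The reactant is neutral, and its five-membered ring bears the ester group on one ring carbon. What should set the height of the barrier? The forecaster reasoned that the step would create a cation and an anion in the gas phase. It expected the main cost to come from the lack of any medium to stabilize the departing bromide, which would have to rely on attraction to the forming ammonium centre. Bromide should be a good leaving group, and the primary carbon should be open to attack. The forecaster argued that closing a five-membered ring should cost little electronic energy, but it assumed that the tether would bend the nitrogen-carbon-bromine angle away from linear. The forecaster judged that the ester group beside N3 would weaken N3 as a nucleophile and raise the barrier.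

What lengths should the two changing bonds have at the transition state? The forecaster reasoned that the carbon-bromine bond would have to stretch considerably to develop ionic character in the gas phase. It expected the nitrogen-carbon bond to be fairly short.

A neural network potential named OrbMol v2 supplied the energies and geometries. The zero is the minimum at the start of the path, in gas-phase electronic energy.

How high is the barrier? The computation gives a barrier of 27.0 kcal/mol. The blind forecast of 24.0 kcal/mol for the barrier turned out 3.0 kcal/mol too low. Next comes a 5.3 kcal/mol reaction energy, between the minima at either end, where the products remain together as an ion pair. The path was traced from one starting conformer.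

How far have the two bonds changed at the transition state? Wiberg bond orders are those of GFN2-xTB. The saddle point carries N3-C8 with a bond order of 0.37 in the transition state, beside C8-Br7 with a bond order of 0.51.

What of the forming bond's length? The optimised structures have an N3-C8 separation of 1.52 Å in the path's last minimum and N3-C8 measuring 1.96 Å at the saddle. The forecast of 2.02 Å for N3-C8 turned out 0.06 Å too long.

The breaking bond remains. The computed geometries hold C8-Br7 measuring 1.95 Å at the reactant end of the path and C8-Br7 measuring 2.54 Å at the saddle. The forecast of 2.58 Å for C8-Br7 proved 0.04 Å too long. The potential imitates ωB97M-V with def2-TZVPD. The uphill reaction energy belongs to the gas phase. A polar solvent stabilises the ammonium and bromide ions, and there such a ring closure runs downhill.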